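Start with what the drawing alone tells. In `O[CH:7]=[O:2]` the carbon C7 carries a hydroxyl group and one hydrogen, and it is double-bonded to O2. In `C/[CH:9]=[CH:1]\N` the alkene carbon C9 bears a methyl group, and its neighbour C1 bears an amino group. The product `C[C@H:9]1[C@@H:7](O)[O:2][C@H:1]1N` is a ring of three carbons and one oxygen, so the changes can be read off directly. C9-C7 forms and C1-O2 forms. C1-C9 drops to a single bond, and C7-O2 drops to a single bond as well. At the saddle point the reacting atoms C9, C7, O2 and C1 form a ring of four atoms.

That much is structure. A sceptic now asks for an energy, and straight away for the terms on which any energy is quoted. Here the level is B3LYP-D3(BJ)/def2-SVP in the gas phase and the energies are given in electronic energy, unless something else is named; a barrier is counted from the separated molecules. The saddle point and both minima were optimised there, and every other level is a single point on those geometries.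

What remains open? How high is the climb to this four-membered arrangement? And how far does that number depend on the level named beside it?

The shift comes ahead of the absolute values. For the range-separated level the calculation finds that going from B3LYP-D3(BJ)/def2-SVP to ωB97M-V/def2-TZVP//B3LYP-D3(BJ)/def2-SVP, in electronic energy in the gas phase, moves the barrier, counted from the separated molecules, by 0.0 kcal/mol, which counts as about the same.

Then the barriers themselves, level by level: with the saddle point and the minima on both sides kept as optimised at B3LYP-D3(BJ)/def2-SVP, the barrier in electronic energy above the separated molecules in the gas phase comes to 34.9 kcal/mol at B3LYP-D3(BJ)/def2-SVP, 35.9 kcal/mol at M06-2X/def2-TZVP and 34.9 kcal/mol at ωB97M-V/def2-TZVP.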